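`Cl[C:8]#[N+:2][O-:1].CO/[CH:7]=[CH:9]/[N+](=O)[O-]`

Two bonds have to be made, C8-C9 and O1-C7, and none is broken outright. The partners are `Cl[C:8]#[N+:2][O-:1]` and `CO/[CH:7]=[CH:9]/[N+](=O)[O-]`, and what comes out of them is `CO[C@@H:7]1[O:1][N:2]=[C:8](Cl)[C@H:9]1[N+](=O)[O-]`.

What do the drawings say about the remaining bonds? In the chlorinated partner, C8 carries the chlorine and is triply bonded to N2, which bears a formal positive charge and holds the negatively charged O1. In the other partner, C7 carries the methoxy group and C9 the nitro group, and a double bond links these two carbons. In the product C8-N2 is drawn as a double bond where a triple bond stood, and C9-C7 drops to a single bond. The product ring counts five members: C7, O1, N2, C8 and C9. The chlorine, the methoxy group and the nitro group stay where they were.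

Which questions are open? Where on the path does the transition state lie? How high is the barrier? How long are the two new bonds at the top, and how do they stand further along, on the product side?

A word on the conventions comes ahead of any number. For the energies, what follows is electronic energy at B3LYP-D3(BJ)/def2-SVP in the gas phase wherever nothing else is named, with each barrier counted from the complex of the two partners. For the electronic bookkeeping, the charges are IAO charges and the bond orders are of Wiberg's kind, in the IAO basis.

How many stages does the path have? According to the calculation, the path runs in one stage. The five reacting atoms form one ring at the saddle point.

Where is that saddle point? On the computed path, the transition state lies at 26% of the stretch of the path in which the bonds change, and judged by how far the bond changes have come, the transition state is early.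

What is there to look at in the molecule at that place? The two contacts that close the ring, each with its length and its bond order, and the energy that goes with them. The optimised path has this point: 26% into the stretch of the path in which the bonds change, the electronic energy at B3LYP-D3(BJ)/def2-SVP in the gas phase stands at 11.0 kcal/mol above the complex of the two partners; C8-C9 is 2.25 Å long (bond order 0.25), O1-C7 is 2.39 Å long (0.17).

How high is the barrier, then? The path's own level yields a barrier in electronic energy above the complex of the two partners at B3LYP-D3(BJ)/def2-SVP in the gas phase that comes to 11.0 kcal/mol. A single-point energy on the same geometries yields a barrier in electronic energy above the complex of the two partners at ωB97M-V/def2-TZVP//B3LYP-D3(BJ)/def2-SVP in the gas phase that comes to 13.9 kcal/mol.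

At which places does each of the two new bonds reach the middle of its change? For the carbon-carbon contact, C8-C9 is half changed at 42% of the stretch of the path in which the bonds change. For the oxygen-carbon contact, O1-C7 is half changed at 57% of that stretch.

What remains is the product side of the path. The same two distances and bond orders are the things to read there, along with the position of the energy relative to the complex. At the chosen point, 75% into the stretch of the path in which the bonds change, the electronic energy at B3LYP-D3(BJ)/def2-SVP in the gas phase stands at 18.1 kcal/mol below the complex of the two partners; C8-C9 is 1.62 Å long (bond order 0.90), O1-C7 is 1.93 Å long (0.59).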